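Study notes on one step, to reread later: `C=C/[CH:6]=[N+:3](/C)[CH2-:9].COC[C:7]#[CH:4]>>C=C[C@@H:6]1[N:3](C)[CH2:9][C:7](COC)=[CH:4]1`.

On seeing these structures the forecaster thought of an unstabilized ylide, whose occupied frontier orbital should lie high.

Now a plain reading of the drawing. N3 carries a methyl group and links C6 to C9. The drawn charges are plus on N3 and minus on C9. C6 bears the vinyl group, and C9 is a bare methylene end. In the alkyne, C7 bears the methoxymethyl group and C4 is the terminal carbon. Two bonds form, C6-C4 and C9-C7, and a five-membered ring closes through N3. C6-N3 drops to a single bond, and C4-C7 drops to a double bond.

The step drawn here, read from left to right, is a 1,3-dipolar cycloaddition of an azomethine ylide to an alkyne.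

Partner A is `C=C/[CH:6]=[N+:3](\[CH2-:9])C`, which bears N3, C6 and C9, and partner B is `[CH:4]#[C:7]COC`, which bears C4 and C7.

Back to the forecaster's line of thought. The forecaster judged the methoxymethyl group on C7 to be only weakly polarizing, and it reasoned that the alkyne would count as essentially unactivated. The forecaster reasoned that the high ylide orbital should help the reaction, and it expected no strong acceptor to bring the barrier down any further.

The forecaster expected the two new bonds to differ. The vinyl group on C6 should spread charge and make that end less nucleophilic. The open terminal carbon C4 should be the better acceptor site, and C7 should be the less electrophilic alkyne carbon. The forecaster therefore expected C6-C4 to be the shorter contact and C9-C7 the longer one. Both distances should still be long at the saddle point, and the forecaster pictured two partners with their geometries hardly disturbed. The transition state should come early on the path.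

Now the calculation. A note on the energies: what follows is enthalpy at ωB97M-V/def2-TZVP on geometries from B3LYP-D3(BJ)/def2-SVP in the gas phase, with each barrier counted from the separated molecules, wherever nothing else is named. The path runs in one stage. Overall the step comes with a reaction energy that comes to -79.7 kcal/mol in enthalpy between the separate, relaxed molecules of the two sides at ωB97M-V/def2-TZVP//B3LYP-D3(BJ)/def2-SVP in the gas phase.

How high is the climb? The calculation gives a 4.4 kcal/mol barrier in enthalpy above the complex of the two partners at ωB97M-V/def2-TZVP//B3LYP-D3(BJ)/def2-SVP in the gas phase. Next comes a 0.7 kcal/mol barrier in enthalpy above the separated molecules at ωB97M-V/def2-TZVP//B3LYP-D3(BJ)/def2-SVP in the gas phase. The blind forecast of 12.0 kcal/mol for the barrier in enthalpy above the separated molecules at ωB97M-V/def2-TZVP//B3LYP-D3(BJ)/def2-SVP in the gas phase lies 11.3 kcal/mol over the calculated value.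

Where do the frontier orbitals stand? Partner A offers the HOMO of partner A at -4.2 eV at B3LYP-D3(BJ)/def2-SVP and the LUMO of partner A at -0.9 eV at B3LYP-D3(BJ)/def2-SVP. Partner B offers the HOMO of partner B at -7.4 eV at B3LYP-D3(BJ)/def2-SVP and the LUMO of partner B at 0.6 eV at B3LYP-D3(BJ)/def2-SVP. The gap from the HOMO of partner A to the LUMO of partner B at B3LYP-D3(BJ)/def2-SVP, 4.8 eV, is smaller than the gap from the HOMO of partner B to the LUMO of partner A at B3LYP-D3(BJ)/def2-SVP, 6.5 eV.

What does reaching the saddle point cost each partner? The electronic distortion energy of partner A at B3LYP-D3(BJ)/def2-SVP in the gas phase, 6.3 kcal/mol, and that of partner B, 6.3 kcal/mol, are about the same. Set against that is an electronic interaction energy of -14.6 kcal/mol between the two distorted partners at the transition state at B3LYP-D3(BJ)/def2-SVP in the gas phase.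

Now the geometry of the saddle point. The optimised structure has C6-C4 at 2.49 Å at the transition state. As to that contact, the forecast of 2.25 Å for C6-C4 is 0.24 Å shorter than the calculated value. For the other new bond the structure has C9-C7 at 2.39 Å. The forecast of 2.40 Å for C9-C7 is 0.01 Å longer than the calculated value and counts as a hit. C6-C4 at the transition state, 2.49 Å, is longer than C9-C7, 2.39 Å. The forecast that C6-C4 would be the shorter contact does not hold. The finished ring has C6-C4 at 1.51 Å at the product end of the path and C9-C7 at 1.51 Å.

One definition before the bonding: the charges are IAO charges and the bond orders are of Wiberg's kind, in the IAO basis, at B3LYP-D3(BJ)/def2-SVP. Where has the charge gone? Partner A has given up 0.13 e of charge at the transition state, and partner B has taken up 0.13 e of charge at the transition state.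

How far have the bonds come? The new contacts show a C6-C4 bond order of 0.20 at the transition state and a C9-C7 bond order of 0.24. The older bonds stand at a C6-N3 bond order of 1.28, a C4-C7 bond order of 2.60 and an N3-C9 bond order of 1.33. C6-C4 has made 19% of its change in bond order, and C9-C7 has made 22% of its change in bond order. The two forming bonds have made 20% of their change in bond order on average, with a synchronicity of 0.92 at the transition state. C9-C7 and C6-C4 are about equally far along at the transition state. The blind forecast that the transition state would be early holds: the transition state is early.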